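`C/[CH:4]=[CH:2]/C(F)(F)F.O=[N+]([O-])c1ccc([C:3](=[O:1])[O:8][OH:7])cc1>>C[C@H:4]1[C@H:2](C(F)(F)F)[O:7]1.O=[N+]([O-])c1ccc([C:3]([OH:1])=[O:8])cc1`

`C/[CH:4]=[CH:2]/C.O=[N+]([O-])c1ccc([C:3](=[O:1])[O:8][OH:7])cc1>>C[C@@H:4]1[C@@H:2](C)[O:7]1.O=[N+]([O-])c1ccc([C:3]([OH:1])=[O:8])cc1`

The pair shown is made of two reactions of a single class: from left to right as drawn, an epoxidation of an alkene by a peracid (the Prilezhaev reaction) each time.

Both reactions start from the same peracid and end in the same carboxylic acid. On the left of each, an alkene stands beside the peracid, whose chain runs from C3, double-bonded to O1, through O8 and O7 to H7. On the right of each stand an epoxide and the carboxylic acid. The epoxide is a ring of three atoms: two carbons and one oxygen.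

The bond changes are the same in the two members. Three bonds are new on the right: C4-O7, C2-O7 and H7-O1. Two bonds are gone: O7-O8 and O7-H7. O7 belongs to the peracid on the left and is the ring oxygen of the epoxide on the right. C4-C2 drops to a single bond. C3-O1 drops to a single bond and O8-C3 rises to a double bond, so O8 is the carbonyl oxygen of the acid and O1, now carrying the former H7, is its hydroxyl oxygen.

The one group that differs sits on C2: a trifluoromethyl group in the trifluoromethyl member, a methyl group in the methyl member. C2 is itself an atom whose bonds change, so the group stands directly on a reacting atom. On the left that atom is a carbon of the double bond; on the right it is a carbon of the epoxide ring, bonded to O7.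

Reaction energies are ranked with their signs, the more negative being the lower, and not ranked at 1.0 kcal/mol or less apart; the same structures, those optimised in the gas phase, are used in both media; the reaction energies compared are electronic ones, from the single level B3LYP-D3(BJ)/def2-SVP; both reaction energies are defined alike: the difference between the separate, relaxed molecules of the two sides, with the left-hand side subtracted.

In the gas phase, -49.3 kcal/mol is computed as the reaction energy of the trifluoromethyl member, -51.8 kcal/mol as that of the methyl member: a difference of 2.5 kcal/mol, and the methyl member lies lower.

The reaction energies in a conductor-like polarizable continuum model of acetonitrile are -51.8 kcal/mol (the trifluoromethyl member) and -55.1 kcal/mol (the methyl member), so that the methyl member lies 3.3 kcal/mol lower.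

The methyl member's reaction energy less the trifluoromethyl member's equals the energy of an exchange on paper, in which the methyl member's reaction runs forwards and the trifluoromethyl member's backwards.

The trifluoromethyl member's reaction energy shifts by -2.5 kcal/mol between the gas phase and the conductor-like model of acetonitrile; the methyl member's shifts by -3.3 kcal/mol: the difference goes from -2.5 kcal/mol to -3.3 kcal/mol, a change of 0.8 kcal/mol.

For 570 pairs from 412 reactions of the class, this change of medium shifts a reaction energy by 2.7 kcal/mol and the difference within a pair by 0.3 kcal/mol, median sizes; in eight pairs out of ten the difference changes by at most 0.8 kcal/mol; a lower member can be named in the gas phase in 314 pairs: in the conductor-like model of acetonitrile the same member is lower in 288, the other in none, and the call is too close in 26; that count includes this pair.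

Looking ahead to the next pair of this class, take the difference as it stands in the gas phase and use that value in the conductor-like model of acetonitrile: eight pairs out of ten stay within 0.8 kcal/mol; of the 314 ranked pairs the ranking survives in 288; one reaction energy alone shifts by 2.7 kcal/mol in the median, at least double the 0.3 kcal/mol of a difference; agreement between the two settings is counted; the accuracy of the continuum model is a separate matter.

For this pair the rule is off by 0.8 kcal/mol, a miss within the 0.8 kcal/mol that covers eight pairs in ten; and the methyl member keeps the lower reaction energy from the gas phase to the conductor-like model of acetonitrile.

How often such an estimate holds was counted on some computed cases of the class; for further cases it may hold less often.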